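Two bonds are at issue in `C1N(C(Oc2c3ncccc3cc([C@@H](C)[N:6](C)C)c2)=O)CCOC1.[Br:3][CH2:8]C=C>>C1OCCN(C1)C(=O)Oc1c2c(cccn2)cc([C@H]([N+:6](C)([CH2:8]C=C)C)C)c1.[Br-:3]`: N6-C8 forms and C8-Br3 breaks. What happens here is a halide displacement at carbon by a tertiary amine. In the substrate, N6 carries two methyl groups and the carbon of the stereocentre, three carbon substituents in all. In the allyl bromide, C8 is the methylene carbon between Br3 and the carbon-carbon double bond. In the product, N6 carries four carbon substituents and a positive formal charge, and Br3 stands alone as bromide. The rest of the substrate, including its morpholine ring, keeps its bonds as drawn.

How high is the barrier of this step? Does one saddle point carry one number, or does the figure depend on the kind of energy quoted and on where the count begins?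

The measure is gas-phase electronic energy, from the separated molecules, if nothing else is said. Behind energies and coordinates stands OrbMol v2, which is a neural network potential. The calculation gives the step a 22.4 kcal/mol barrier above the isolated molecules, in electronic energy. The path began from a single initial conformer.

Bare electronic energy is one kind of energy for this saddle point. The next kind here is free energy, with its low modes treated after Grimme. In that treatment the entropy of each vibration lies between that of a harmonic oscillator and that of a free rotor, the softer the vibration the closer to the rotor, while zero-point energy and enthalpy stay harmonic. What does this change do to the figure? The barrier measured from the separate molecules grows by 14.6 kcal/mol once free energy (low modes after Grimme, at 298 K and 1 atm) takes the place of electronic energy. The computed figure for the step is a 37.0 kcal/mol barrier above the separated molecules, in free energy.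

From where, with two partners, is the barrier counted? The same saddle point also carries a 26.4 kcal/mol barrier above the complex of the two partners, in electronic energy. Counting from the complex of both partners instead of the separated molecules puts 4.0 kcal/mol on the electronic barrier. Beside it stands a 28.7 kcal/mol barrier above the complex of both partners, in free energy. The potential was trained to match ωB97M-V in def2-TZVPD.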